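One group separates these two reactions: the alkyne carries a methoxymethyl group in `[CH:3]#[C:6]COC` and a methyl group in `[CH:3]#[C:6]C`. Both groups stand on C6. The other partner, `[CH2-:8]/[N+:9](C)=[CH:5]\C#N`, is identical in both reactions. Its methylene end, C8, and its cyano-bearing carbon, C5, are the atoms that meet the alkyne. C8-C6 forms and C5-C3 forms, and the product, `COC[C:6]1=[CH:3][C@@H:5](C#N)[N:9](C)[CH2:8]1` in the methoxymethyl case, has a five-membered ring. The varied group is therefore attached directly to an atom that gains a bond, and C3, the other new bonding site, is the next atom along.

A sceptic wants several things settled here. Does a change on C6 touch the barrier at all, and in which direction? Does the bond ending on C6 look any different from one member to the other? Does the bond ending on C3 look different too? Where does each step end?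

The barrier has to be pinned down before anything else. The level is ωB97M-V/def2-TZVP//B3LYP-D3(BJ)/def2-SVP in the gas phase and the energies are given in electronic energy, unless something else is named; a barrier is counted from the separated molecules. From the methyl member to the methoxymethyl member the barrier in electronic energy above the separated molecules at ωB97M-V/def2-TZVP//B3LYP-D3(BJ)/def2-SVP in the gas phase goes down by 3.3 kcal/mol, from 5.7 kcal/mol to 2.4 kcal/mol.

That pair of numbers says nothing yet about the structures at the saddle point, and these need a bond-by-bond look. By bond order is meant the Wiberg bond order in the IAO basis, at B3LYP-D3(BJ)/def2-SVP.

The changed atom is the place to start. What does the new bond on C6 measure? The optimised structures have C8-C6 at 2.36 Å at the transition state of the methoxymethyl member and C8-C6 at 2.33 Å at the transition state of the methyl member.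

And what of C5-C3, which ends on C3, the neighbour of the changed atom? Its distance belongs with two further questions: what share of the bond-order change has been made, and how evenly do the two forming bonds share it? In the calculation, the two members are about the same in the C5-C3 distance, the mean share of their change in bond order that the two forming bonds have made and the synchronicity, all at the transition state.

Distance and progress are separate measures, and each member needs both. In length, C8-C6 at the transition state of the methoxymethyl member, 2.36 Å, is shorter than C5-C3, 2.49 Å; in progress, C8-C6 and C5-C3 are about equally far along at the transition state of the methoxymethyl member. Turning to the methyl member, C8-C6 at the transition state of the methyl member, 2.33 Å, is shorter than C5-C3, 2.49 Å, and C8-C6 and C5-C3 are about equally far along at the transition state of the methyl member.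

How far along the path does the saddle point lie? Here the transition state is early in both members.

Where each step ends is still open, with the ring closed in both products. At the end of the path, the reaction energy in electronic energy between the separate, relaxed molecules of the two sides at ωB97M-V/def2-TZVP//B3LYP-D3(BJ)/def2-SVP in the gas phase for the methyl member, -75.9 kcal/mol, is higher than that for the methoxymethyl member, -78.3 kcal/mol.

One check remains. The method used for the geometries gives energies of its own, and these can be set beside the barriers already named. The barrier in electronic energy above the separated molecules at B3LYP-D3(BJ)/def2-SVP in the gas phase for the methoxymethyl member, 0.0 kcal/mol, is lower than that for the methyl member, 3.4 kcal/mol.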